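Two drawings open the discussion: `O[CH:5]=[O:14].C[C:10](C)=[CH2:1]>>C[C:10]1(C)[C@H:5](O)[O:14][CH2:1]1`, the first reaction, and `[H]/[N:7]=[C:6](C)/[C:4](O)=[C:3](/C)O.[H][H]>>C/[C:6]([NH2:7])=[C:4](/O)[CH:3](C)O`, the second reaction.

Formic acid and isobutene go into the first reaction. Formic acid carries a hydroxyl group and a hydrogen on C5, and C5 is doubly bonded to O14. Isobutene has a double bond between C1, a methylene end, and C10, which bears two methyl groups. Reading across the arrow, C10-C5 forms and C1-O14 forms. C10-C1 drops to a single bond, and C5-O14 drops to a single bond. No bond in the drawing breaks outright: every atom keeps the neighbours it started with and gains one new neighbour at each reacting site. The product has a ring of four atoms, running from C10 to C5, on to O14, on to C1 and back to C10. C10 keeps its two methyl groups and is now a ring carbon. C5 keeps its hydrogen and its hydroxyl group and is drawn as a stereocentre. The hydroxyl group on C5 stands outside the ring. At the transition state the reacting atoms form a ring of four atoms. The calculation takes formic acid and isobutene to the saddle point that holds this ring of reacting atoms.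

All barriers here stand at ωB97M-V/def2-TZVP on geometries from B3LYP-D3(BJ)/def2-SVP in the gas phase; each barrier is counted from the separated molecules. Zero-point and thermal terms come from a frequency calculation at B3LYP-D3(BJ)/def2-SVP, at 298.15 K. For the first reaction, in kcal/mol: 60.7 in electronic energy, 61.6 with zero-point energy, 60.8 as an enthalpy, 73.5 as a free energy (harmonic, 1 atm), 71.6 as a free energy (low modes after Grimme, 1 M).

The second reaction starts from molecular hydrogen and an imine built on a chain of five carbons. N7 carries one hydrogen and is doubly bonded to C6, which also bears a methyl group. C6 is singly bonded to C4. C4 bears a hydroxyl group and is doubly bonded to C3, which bears a hydroxyl group and a methyl group. Along N7, C6, C4 and C3 the drawing therefore shows a double bond, a single bond and a double bond in a row. Ha and Hb are bonded to each other and to nothing else.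

Reading across the arrow again, Ha-Hb breaks, C3-Ha forms and N7-Hb forms. The two hydrogens end up at the two ends of that row of atoms. C6-N7 drops to a single bond, C4-C6 rises to a double bond, and C3-C4 drops to a single bond. N7 ends as an amino group on C6, and C3 ends with a hydrogen, a hydroxyl group and a methyl group around it. The product has no ring. At the transition state the reacting atoms form a ring of six atoms: Ha, Hb, N7, C6, C4 and C3.

The two drawings can now be read against each other. Two bonds form in each reaction. In the first reaction the new bonds join carbon to carbon and carbon to oxygen, and in the second reaction both new bonds go to hydrogen, one from carbon and one from nitrogen. A bond breaks in the second reaction, and the first reaction has none that does. The first reaction ends in a ring, and the second reaction ends in an open chain. Much else in the two drawings differs too, from the functional groups to the size of the ring of reacting atoms. On the same footing, the calculation carries molecular hydrogen and the imine to the saddle point with its ring of six.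

From electronic energy to free energy, the second reaction's barrier in kcal/mol reads 60.9 (electronic energy), 62.7 (zero-point energy added), 60.6 (enthalpy), 70.5 (free energy, harmonic, 1 atm), 68.4 (free energy, low modes after Grimme, 1 M).

Moving the standard state from 1 atm to 1 M lowers both free-energy barriers by 1.9 kcal/mol at 298.15 K (RT ln 24.46): in each reaction two molecules become one saddle point. Apart from the standard state, the last step moves the first reaction's barrier by about +0.1 and the second's by about -0.2 kcal/mol: the low modes' treatment after Grimme.

With the drawings side by side, in the second reaction a hydrogen is among the atoms whose bonds form or break, in the first reaction none is; both start from two molecules and end as one; the two are paired because their electronic barriers lie within 5.0 kcal/mol, their heavy atoms within three, they share no molecule and are not of one class. In electronic energy the two barriers lie within 1.0 kcal/mol of each other; in free energy (low modes after Grimme, 1 M) the first reaction's is the higher by 3.2 kcal/mol. Zero-point energy gives -0.9, the step to enthalpy +1.3, the step to free energy +2.8 and the last step +0.2 kcal/mol to the first reaction's barrier less the second's: in sum +3.4 kcal/mol, from -0.2 kcal/mol in electronic energy to +3.2 kcal/mol in free energy (low modes after Grimme, 1 M); a plus raises the first reaction's barrier against the second's. No other step moves the gap as far as the step to free energy does; that step leads in 42 of every 100 pairs of this kind (a hydrogen at the changing bonds in one reaction alone; both from two molecules to one) chosen as this one is, computed alike, in which one step leads at all; the step to free energy and zero-point energy pull against each other. From enthalpy to free energy (harmonic, 1 atm) the first reaction's barrier shifts by +12.7 and the second reaction's by +9.9 kcal/mol; 2.8 kcal/mol lies between the two steps, and the higher one is the first reaction's. The first reaction: translation +10.6, rotation +4.9, vibrations -2.8 kcal/mol: together the step of +12.7 kcal/mol from enthalpy to free energy (harmonic, 1 atm). The second reaction's step from enthalpy to free energy (harmonic, 1 atm), +9.9 kcal/mol, by its parts: +8.3 from translation, +1.0 from rotation, +0.6 kcal/mol from vibrations. From the motion of whole molecules (translation and rotation) come 6.2 kcal/mol between the two steps, and 3.4 kcal/mol of that is taken back by the vibrations; the larger of the two differences comes from the motion of whole molecules in 82 of 100 pairs of this kind in which this step leads. In 67 of 100 pairs of this kind the zero-point step is the lower where a hydrogen is among the atoms whose bonds form or break; in this pair it is the other way round; here every pair of the kind is counted, whichever step leads, and only the two zero-point steps are compared.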